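Question: for the shift of the carboxamide group in `C=C(N=C(C)C)C(N)=O` from carbon to nitrogen, how high is the barrier, and how does the number move when the level of theory is changed on fixed geometries?

Answer. Start from the structures as drawn. In the reactant `C=[C:9]([N:6]=[C:3](C)C)[C:7](N)=O`, C9 is the inner carbon of a terminal alkene. It carries two groups: the imine nitrogen N6 and the carbonyl carbon C7 of a primary carboxamide. N6 is doubly bonded to C3, and C3 bears two methyl groups. C7 carries its oxygen and an amino group. C9 is therefore the atom that links C7 and N6, which are not bonded to each other in the reactant.

In the product `C=[C-:9][N+:6]([C:7](N)=O)=[C:3](C)C`, the carboxamide group sits on nitrogen. The bond C7-C9 breaks and the bond C7-N6 forms, while N6 stays attached to C9 throughout. As drawn, N6 now has a formal positive charge and C9, left with the methylene end and N6 as its only neighbours, a formal negative charge. The migrating carbon moves from one atom to the adjacent one, so at the saddle point the reacting atoms C7, C9 and N6 form a ring of three atoms.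

The saddle point and the minima on both sides of it were optimised at B3LYP-D3(BJ)/def2-SVP; every other level is a single point on those geometries. Two questions are open. How high does the saddle point lie above the reactant, and where does the charge-separated product lie? How does each answer depend on the level named?

A convention is needed before any energy: unless something else is named, an energy here is an electronic energy at B3LYP-D3(BJ)/def2-SVP in the gas phase, and a barrier is counted from the minimum at the reactant end of the path.

Barriers come next, and on the geometries optimised at B3LYP-D3(BJ)/def2-SVP, the saddle point's and those of the minima on both sides, the barrier in electronic energy above the minimum at the reactant end of the path in the gas phase comes to 71.1 kcal/mol at B3LYP-D3(BJ)/def2-SVP, 70.5 kcal/mol at B3LYP/def2-SVP, 72.4 kcal/mol at M06-2X/def2-TZVP and 74.6 kcal/mol at ωB97M-V/def2-TZVP.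

The reaction energies are taken in the same order of levels. At the geometry's own level the calculation gives a reaction energy in electronic energy between the minima at the two ends of the path at B3LYP-D3(BJ)/def2-SVP in the gas phase that comes to 49.3 kcal/mol. With the dispersion term left out it gives a reaction energy in electronic energy between the minima at the two ends of the path at B3LYP/def2-SVP//B3LYP-D3(BJ)/def2-SVP in the gas phase that comes to 49.9 kcal/mol. The next single point gives a reaction energy in electronic energy between the minima at the two ends of the path at M06-2X/def2-TZVP//B3LYP-D3(BJ)/def2-SVP in the gas phase that comes to 51.3 kcal/mol. The fourth level gives a reaction energy in electronic energy between the minima at the two ends of the path at ωB97M-V/def2-TZVP//B3LYP-D3(BJ)/def2-SVP in the gas phase that comes to 52.3 kcal/mol.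

Now the shifts of the barrier against the geometry's own level. The calculation finds that in electronic energy in the gas phase, the change from B3LYP-D3(BJ)/def2-SVP to B3LYP/def2-SVP//B3LYP-D3(BJ)/def2-SVP moves the barrier, counted from the minimum at the reactant end of the path, by 0.6 kcal/mol, which counts as about the same. For the second comparison, in electronic energy in the gas phase, the change from B3LYP-D3(BJ)/def2-SVP to M06-2X/def2-TZVP//B3LYP-D3(BJ)/def2-SVP raises the barrier, counted from the minimum at the reactant end of the path, by 1.4 kcal/mol. For the third, in electronic energy in the gas phase, the change from B3LYP-D3(BJ)/def2-SVP to ωB97M-V/def2-TZVP//B3LYP-D3(BJ)/def2-SVP raises the barrier, counted from the minimum at the reactant end of the path, by 3.5 kcal/mol.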